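`C[C:9]1=[N:3][C:8](N)=[CH:12]CN1N` is the starting structure of the first reaction and `O=C1[C@@H]2[CH2:1][C@@H:10]2[O:5]1` that of the second reaction. The first molecule is a single ring of six atoms, four carbons and two nitrogens. C9 carries a methyl group and is drawn with a double bond to the ring nitrogen N3. N3 is joined by a single bond to C8, which bears an amino group and is drawn with a double bond to C12, a carbon with one hydrogen. From C12 the ring continues through an unlabelled methylene group to another ring nitrogen, which carries an amino group of its own and is bonded back to C9. The two double bonds are separated by one single bond, and C9 and C12 are the ends of that chain of four atoms. The second molecule is bicyclic and holds carbon, hydrogen and oxygen alone. A ring of four atoms, a cyclic ester, is made up of the carbonyl carbon, the ring oxygen O5, C10 and an unlabelled carbon with one hydrogen. A ring of three carbons shares the bond between C10 and that unlabelled carbon, and its remaining member is the methylene carbon C1. C10 bears the hydrogen H10.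

`C[C:9]1=[N:3][C:8](N)=[CH:12]CN1N>>C[C:9]12N(N)C[CH:12]1[C:8](N)=[N:3]2` shows what becomes of the six-membered ring. C9-C12 forms across the ring. C9-N3 drops to a single bond, C8-N3 rises to a double bond, and C8-C12 drops to a single bond. One bond forms and none breaks. In the product, C9, N3, C8 and C12 make a ring of four atoms, and C9, C12, the methylene group and the amino-bearing nitrogen make another ring of four; the two rings share the new bond. C9, which had three neighbours at the start, now has four: the methyl group, N3, C12 and the amino-bearing nitrogen. The one double bond that remains lies between C8 and N3, with the amino group still on C8.

`O=C1[C@@H]2[CH2:1][C@@H:10]2[O:5]1>>O=C1[C@H]([CH3:1])[C-:10]=[O+:5]1` shows the second reaction. C10-C1 breaks, and the three-membered ring is opened. C10-H10 breaks and C1-H10 forms; the hydrogen passes from C10 to C1, and the former methylene group ends as a methyl group on the unlabelled ring carbon. O5-C10 rises to a double bond. Two bonds break and one forms. The four-membered ring remains. In the product as drawn, C10 has two neighbours, no hydrogen and a formal negative charge, and O5 carries a formal positive charge.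

Read off the drawings, the two reactions are alike in several respects. Each starts from one ring compound and ends as an isomer of it; nothing is added and nothing leaves. Each product holds a four-membered ring with a double bond from carbon to a heteroatom inside it. They part in much else. The first reaction builds a ring and keeps every link of the starting skeleton, whereas the second reaction opens a ring. The first molecule holds four nitrogen atoms and no oxygen, the second two oxygen atoms and no nitrogen. The first product is drawn free of formal charges, the second with two. Set side by side on the atoms whose bonds change, in the second reaction a hydrogen is among the atoms whose bonds form or break, in the first reaction none is; both start from one molecule and end as one.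

The level is ωB97M-V/def2-TZVP on geometries from B3LYP-D3(BJ)/def2-SVP in the gas phase throughout; each barrier is counted from the minimum at the reactant end of the path. Zero-point and thermal terms come from a frequency calculation at B3LYP-D3(BJ)/def2-SVP, at 298.15 K. From electronic energy to free energy, the first reaction's barrier in kcal/mol reads 54.8 (electronic energy), 53.3 (zero-point energy added), 52.8 (enthalpy), 54.4 (free energy, harmonic, 1 atm), 53.9 (free energy, low modes after Grimme, 1 M). The barrier of the second reaction, kind by kind, in kcal/mol: 57.3 (electronic energy), 53.7 (with zero-point energy), 53.8 (enthalpy), 53.6 (free energy, harmonic, 1 atm), 53.6 (free energy, low modes after Grimme, 1 M). Moving the standard state from 1 atm to 1 M leaves both free-energy barriers as they are: in each reaction one species goes in and one saddle point comes out. The low modes' treatment after Grimme moves the first reaction's barrier by -0.5 and the second's by 0.0 kcal/mol in the last step, apart from the standard state.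

Between the ring closure and the hydrogen shift with ring opening, the calculation finds that the second reaction's barrier is the higher by 2.5 kcal/mol in electronic energy; in free energy (low modes after Grimme, 1 M) no more than 1.0 kcal/mol lies between the two. Placed among computed relatives of the four-atom ring closure, the first reaction's zero-point step, -1.5 kcal/mol, lies between the first and the last tenth of the 2,894 reactions from one molecule with no hydrogen among the atoms whose bonds form or break, whose changing bonds close a ring of four: median -1.9, first and last tenth -3.3 and -0.8 kcal/mol. For the shift of H10 from C10 to C1, among the 830 reactions from one molecule, where a hydrogen goes from carbon to carbon, the zero-point step has a median of -3.7 and its first and last tenth at -5.2 and -2.7 kcal/mol: the second reaction's, -3.6 kcal/mol, lies between these two tenths. With the two reactions side by side again, adding zero-point energy moves the second reaction's barrier by -3.6 and the first reaction's by -1.5 kcal/mol: the second reaction's step is the lower by 2.1 kcal/mol. Counting bonds to hydrogen off the drawings gives ten in the amino-substituted ring and four in the bicyclic ester; above 2,500 cm-1 the first reaction has ten modes in the reactant and ten at the saddle point, the second four and three; in both the first count equals the number of bonds to hydrogen atoms. C10-H10 breaks and C1-H10 forms in the hydrogen shift; of the two zero-point steps the modes above 2,500 cm-1 give +0.2 in the first reaction and -4.7 kcal/mol in the second, 4.9 kcal/mol apart, the lower in the second reaction; all other modes together give -1.7 in the first and +1.1 kcal/mol in the second. As in 79 of 100 pairs of this kind, the reaction with a hydrogen among the atoms whose bonds form or break has the lower zero-point step. The modes above 2,500 cm-1 are the stretches of the bonds to hydrogen; in the second reaction the hydrogen whose bond breaks has no such stretch at the saddle point, and that stretch's zero-point energy comes off the barrier.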